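`C[CH:8]=[C:4]=O.Fc1ccc([CH:2]=[O:7])cc1`

The ketene carries a methyl group on its end carbon, C8, next to its central carbon, C4; the aldehyde carries a para-fluorophenyl ring on its carbonyl carbon, C2, whose oxygen is O7. The step as drawn is `C[CH:8]=[C:4]=O.Fc1ccc([CH:2]=[O:7])cc1>>C[C@@H:8]1[C:4](=O)[O:7][C@@H:2]1c1ccc(F)cc1`. As drawn, from left to right, this step is a [2+2] cycloaddition of a ketene with a carbonyl compound to a beta-lactone. The left side holds two separate molecules, the ketene `C[CH:8]=[C:4]=O` and the aldehyde `[O:7]=[CH:2]c1ccc(F)cc1`, and the right side holds the single molecule `C[C@@H:8]1[C:4](=O)[O:7][C@@H:2]1c1ccc(F)cc1`. Every atom of the two reactants ends up in this one product. Two bonds form: C8-C2 joins the end carbon of the ketene to the carbonyl carbon of the aldehyde, and C4-O7 joins the central carbon of the ketene to the oxygen of the aldehyde. C8-C4, a double bond on the left, drops to a single bond, and C2-O7, the double bond of the aldehyde, drops to a single bond. The product has a four-membered ring of three carbons and one oxygen. C8 and C2 are each drawn as a stereocentre with a set configuration. A reaction energy here is the product side's energy less the reactant side's, taken between the separate, relaxed molecules of the two sides; throughout this class two molecules become one; everything here is at B3LYP-D3(BJ)/def2-SVP in the gas phase, the geometries and harmonic frequencies too; each species counts as an ideal gas at 1 atm, 298.15 K. The correction of this step is +17.4 kcal/mol: its reaction energy is -29.2 kcal/mol in electronic energy and -11.8 kcal/mol in free energy. Two molecules end as one, so free motion has turned into vibration: the entropy term alone comes to +14.0 kcal/mol; the rest of the correction, +3.4 kcal/mol, is zero-point energy and thermal enthalpy. Over 22,021 computed steps of every class in which two molecules become one (up to 28 non-hydrogen atoms), the middle one of the corrections is +18.1 kcal/mol; four in five stay between +16.1 kcal/mol and +19.7 kcal/mol; where no class is known, add 18.1 kcal/mol to the electronic reaction energy and keep a margin of 2.0 kcal/mol. The margin is too narrow for some kinds of joining, though, whose correction is only about 15 kcal/mol. Within the class, over 383 counted steps, the correction has its median at +18.2 kcal/mol; +17.1 kcal/mol to +19.0 kcal/mol holds four of five; this step lies inside that range. The reaction energy in free energy of a further step of this class is estimated by its electronic reaction energy plus 18.2 kcal/mol, the margin being 1.1 kcal/mol, that range's farthest reach from its median; such a margin covers the correction alone and says nothing of how accurate either reaction energy is. On this step, by the count of molecules alone, -29.2 kcal/mol plus 18.1 kcal/mol gives -11.1 kcal/mol, 0.7 kcal/mol from the computed -11.8 kcal/mol: inside the count's margin of 2.0 kcal/mol. The class's rule yields -29.2 kcal/mol plus 18.2 kcal/mol, that is -11.0 kcal/mol, and leaves 0.8 kcal/mol to the computed -11.8 kcal/mol: inside the class's margin of 1.1 kcal/mol; the nearer estimate is the coarser one.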